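The reactant `COC(=O)[C:8]1=[C:6](COC(C)=O)[N:3](C)[C:9](=[O:5])[C:7]1=[O:4]` is built on a five-membered ring.

Going round it, N3 is joined to C9, C9 to C7, C7 to C8, C8 to C6, and C6 back to N3. N3 bears a methyl group. C9 carries O5 as a carbonyl oxygen, and its neighbour C7 carries O4 the same way, so two carbonyl carbons sit side by side in the ring. C6 bears the acetoxymethyl group, C8 bears the methyl ester group, and the ring's carbon-carbon double bond links these two atoms.

What does the drawing ask of these atoms? The step as drawn is `COC(=O)[C:8]1=[C:6](COC(C)=O)[N:3](C)[C:9](=[O:5])[C:7]1=[O:4]>>COC(=O)[C:8](/[C:6](COC(C)=O)=[N:3]/C)=[C:7]=[O:4].[C-:9]#[O+:5]`.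

The step drawn here, read from left to right, is a loss of carbon monoxide from a pyrrole-2,3-dione to an imidoylketene.

Two bonds break: N3-C9 and C9-C7. C9 has only those two bonds to the ring, and it leaves with O5 as carbon monoxide. In the open chain that remains, N3-C6 rises to a double bond, C8-C6 drops to a single bond and C7-C8 rises to a double bond; in the carbon monoxide, C9-O5 rises to a triple bond. The methyl group stays on N3, the acetoxymethyl group on C6 and the methyl ester group on C8.

That settles the bonds as drawn, and it opens the questions of energy. How high is the saddle point? From which minimum is the count made? What do other levels make of the same structures? Where does the step end?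

Take the height. The level is ωB97M-V/def2-TZVP//B3LYP-D3(BJ)/def2-SVP in the gas phase and the energies are given in electronic energy, unless something else is named; a barrier is counted from the reactant at its lowest located minimum. The calculation finds a barrier in electronic energy above the reactant at its lowest located minimum at ωB97M-V/def2-TZVP//B3LYP-D3(BJ)/def2-SVP in the gas phase that comes to 41.4 kcal/mol.

Now the starting point. The path of this step has a reactant end with a minimum of its own, and that minimum is a starting point too. In the calculation, that zero yields a barrier in electronic energy above the minimum at the reactant end of the path at ωB97M-V/def2-TZVP//B3LYP-D3(BJ)/def2-SVP in the gas phase that comes to 41.7 kcal/mol.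

What do other levels make of the same saddle point? Keeping the structures of the saddle point and of the minima on both sides as B3LYP-D3(BJ)/def2-SVP gave them, the barrier in electronic energy above the reactant at its lowest located minimum in the gas phase is 45.2 kcal/mol at B3LYP-D3(BJ)/def2-SVP, 43.5 kcal/mol at M06-2X/6-31G(d), 48.5 kcal/mol at PBE0-D3(BJ)/def2-TZVP, 46.1 kcal/mol at ωB97X-D/6-311+G(d,p) and 41.4 kcal/mol at ωB97M-V/def2-TZVP.

How far does each move from the level of the geometry? Taking them in turn, set against B3LYP-D3(BJ)/def2-SVP, M06-2X/6-31G(d)//B3LYP-D3(BJ)/def2-SVP lowers the barrier, counted from the reactant at its lowest located minimum, by 1.7 kcal/mol, both in electronic energy in the gas phase. Next, set against B3LYP-D3(BJ)/def2-SVP, PBE0-D3(BJ)/def2-TZVP//B3LYP-D3(BJ)/def2-SVP raises the barrier, counted from the reactant at its lowest located minimum, by 3.3 kcal/mol, both in electronic energy in the gas phase. Then, set against B3LYP-D3(BJ)/def2-SVP, ωB97X-D/6-311+G(d,p)//B3LYP-D3(BJ)/def2-SVP moves the barrier, counted from the reactant at its lowest located minimum, by 0.9 kcal/mol, which counts as about the same, both in electronic energy in the gas phase.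

Where does the step lead? The path ends with a 25.8 kcal/mol reaction energy in electronic energy between the minima at the two ends of the path at ωB97M-V/def2-TZVP//B3LYP-D3(BJ)/def2-SVP in the gas phase. The same path carries a 34.7 kcal/mol reaction energy in electronic energy between the minima at the two ends of the path at B3LYP-D3(BJ)/def2-SVP in the gas phase.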